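You begin with the groups on the reacting atoms, and the drawing gives you each of them: `Fc1ccc([C:7]#[N+:3][O-:9])cc1.Cl[C:1]#[CH:6]>>Fc1ccc(-[c:7]2[n:3][o:9][cH:6][c:1]2Cl)cc1`. The step drawn here, read from left to right, is a 1,3-dipolar cycloaddition of a nitrile oxide to an alkyne. What do you have on the left? There are two molecules. One is the nitrile oxide, a chain of three atoms with C7 and O9 as its ends: C7 carries a para-fluorophenyl group and is triple-bonded to N3, N3 holds the formal plus charge, and O9 holds the formal minus charge. The other is chloroacetylene, with the triple bond C1-C6: C1 carries the chlorine atom and C6 carries a hydrogen atom. What do you have on the right? There is one molecule, an isoxazole, a five-membered ring in which N3 and O9 are neighbours. Which bonds are new? Two bonds form: C7-C1 joins the carbon with the para-fluorophenyl group to the carbon with the chlorine atom, and O9-C6 joins the oxygen atom to the carbon with the hydrogen atom. What becomes of the two triple bonds? C7-N3 drops to a double bond, and C1-C6 drops to a double bond. The formal charges on N3 and O9 are gone from the drawing as well. Geometries, harmonic frequencies and energies are all computed at B3LYP-D3(BJ)/def2-SVP in the gas phase; both reaction energies are taken between the separate, relaxed molecules of the two sides, the reactant side's energy being taken off the product side's; throughout this class two molecules become one. The correction of this step is +4.5 kcal/mol: its reaction energy is -83.2 kcal/mol in electronic energy and -78.7 kcal/mol with zero-point energy. Every vibration keeps some energy even at absolute zero, its zero-point energy; where two molecules join, part of their translation and rotation turns into new vibrations, which add to the product side's zero-point energy. Across all classes, over 22,029 computed steps in which two molecules become one (none larger than 28 non-hydrogen atoms), the correction has a median of +4.5 kcal/mol, and four in five lie between +3.4 kcal/mol and +5.6 kcal/mol; a step of an unknown class can go by this: add 4.5 kcal/mol to its electronic reaction energy, give or take 1.1 kcal/mol. That count is mostly of cycloadditions, though, and a whole class of any kind can lie outside its margin. For the 231 steps counted in this class alone the correction has a median of +4.7 kcal/mol and spans +3.9 kcal/mol to +5.1 kcal/mol in four cases of five; the step told here stands inside that range. The class's rule gives a further step's reaction energy with zero-point energy as its electronic reaction energy plus 4.7 kcal/mol, give or take 0.8 kcal/mol, that range's farthest reach from its median; the margins told here describe the correction's spread, not the reaction energy's accuracy. For this step the coarser estimate, -78.7 kcal/mol, meets the computed value to the tenth. With the class known, -83.2 kcal/mol plus 4.7 kcal/mol comes to -78.5 kcal/mol, which leaves 0.2 kcal/mol to the computed -78.7 kcal/mol, inside the class's margin of 0.8 kcal/mol; on this step the rule by the count of molecules is the closer of the two.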